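`O=[N+]([O-])c1ccc([C:2]2=[CH:7][C@@H:11]3[C:10](C(F)(F)F)=[CH:3][C@H:1]2[C:6](=O)[O:8]3)cc1>>O=[C:6]=[O:8].O=[N+]([O-])c1ccc(-[c:2]2[cH:1][cH:3][c:10](C(F)(F)F)[cH:11][cH:7]2)cc1`

`O=[C:6]1[C@H:1]2[CH:3]=[C:10](C(F)(F)F)[C@@H:11]([O:8]1)[CH:7]=[C:2]2c1ccccn1>>O=[C:6]=[O:8].FC(F)(F)[c:10]1[cH:3][cH:1][c:2](-c2ccccn2)[cH:7][cH:11]1`

Each of the two reactions drawn here, read from left to right, is a retro-Diels-Alder loss of carbon dioxide from the bicyclic adduct of a 2-pyrone and an alkyne.

Common to the 4-nitrophenyl member and the 2-pyridyl member is the core of the reactant: a six-membered carbon ring spanned by a cyclic ester bridge. In both members the ring runs C1, C2, C7, C11, C10, C3 and back to C1, with C2-C7 and C3-C10 drawn as double bonds. C1 and C11 are the bridgeheads, each carrying one hydrogen. The bridge between them consists of the carbonyl carbon C6 and the oxygen O8: C6 is bonded to C1, O8 is bonded to C11, and C6 and O8 are bonded to each other. A trifluoromethyl group stands on C10 in both members. Two bonds break, C1-C6 and C11-O8, and no bond is drawn as forming. The bridge becomes carbon dioxide, and the six ring carbons become a benzene ring. The one group that differs stands on C2: a 4-nitrophenyl group in the 4-nitrophenyl member, and in the 2-pyridyl member a 2-pyridyl group, joined through the ring carbon beside its nitrogen. C2 itself neither gains nor loses a bond as drawn; it is bonded to C1, which loses C1-C6. Besides carbon dioxide, each member gives a biaryl in which the varied group and the trifluoromethyl group stand para to each other.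

The geometries come from B3LYP-D3(BJ)/def2-SVP for both kinds of energy, the harmonic frequencies from the same level; a barrier means, for both members, the height above the reactant at its lowest located minimum; the level and the medium stay the same throughout: B3LYP-D3(BJ)/def2-SVP, in the gas phase; a gap is called only where it is larger than 1.0 kcal/mol; a free energy here means 298.15 K and an ideal gas at 1 atm for every molecule.

In electronic energy the barrier is 14.4 kcal/mol for the 4-nitrophenyl member and 15.5 kcal/mol for the 2-pyridyl member; the 4-nitrophenyl member's is the lower by 1.1 kcal/mol.

In free energy, the 4-nitrophenyl member has a barrier of 12.5 kcal/mol and the 2-pyridyl member one of 13.1 kcal/mol; with 0.6 kcal/mol between the two, the barriers are too close to call.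

From electronic energy to free energy the 4-nitrophenyl member's barrier moves by -1.9 kcal/mol and the 2-pyridyl member's by -2.4 kcal/mol; the 2-pyridyl member's barrier less the 4-nitrophenyl member's makes a gap of +1.1 kcal/mol before the change and of +0.6 kcal/mol after, a move of 0.5 kcal/mol.

For the 329 pairs counted in this class, which 247 reactions make up, a barrier's move has a median size of 1.9 kcal/mol, a gap's move one of 0.2 kcal/mol, and eight of ten gaps move by no more than 0.4 kcal/mol; where the gap is called in electronic energy, in 129 pairs, the order holds in free energy in 103, turns in none and is too close to call in 26; this pair is one of those counted.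

As for a further pair of this class, the gap in electronic energy carries over to free energy as it is, within 0.4 kcal/mol in eight cases of ten; a barrier by itself moves by 1.9 kcal/mol in the median, at least twice as far as a gap (0.2 kcal/mol); none of these numbers says how accurate the harmonic treatment is.

This pair's gap moves by 0.5 kcal/mol, beyond the allowance of 0.4 kcal/mol; the order of the two is called in electronic energy and too close to call in free energy.

How often such an estimate holds was counted on some computed cases of the class; for further cases it may hold less often.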